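`O=c1o[cH:5][c:8](C(F)(F)F)[cH:7][cH:1]1.CC(C)(C)[C:2]#[CH:6]>>CC(C)(C)[C:2]1=[CH:6][C@H:5]2OC(=O)[C@@H:1]1[CH:7]=[C:8]2C(F)(F)F`

`O=c1o[cH:5][c:8](C(F)(F)F)[cH:7][cH:1]1.c1coc([C:2]#[CH:6])n1>>O=C1O[C@H:5]2[C:8](C(F)(F)F)=[CH:7][C@@H:1]1[C:2](c1ncco1)=[CH:6]2`

The two reactions shown share their class: either one, taken from left to right as drawn, is a Diels-Alder reaction of a 2-pyrone with an alkyne.

Same in the tert-butyl member and the oxazol-2-yl member: the left-hand side holds two molecules, the pyrone with its trifluoromethyl group on C8 and a terminal alkyne whose C6 end carries hydrogen. The right-hand side holds one molecule, a bicyclic lactone. Two bonds are new on the right: C1-C2 forms, and C5-C6 forms. Nothing drawn on the left is gone outright; no pair of bonded atoms comes apart. Bond orders do change. Write the pyrone ring with alternating single and double bonds, and C1-C7 and C8-C5 are double, C7-C8 single. On the right, C1-C7 drops to a single bond, C8-C5 drops to a single bond, and C7-C8 rises to a double bond. C2-C6, a triple bond on the left, is a double bond on the right.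

The one change between the members is the group on C2. The tert-butyl member has a tert-butyl group there, attached through its quaternary carbon. The oxazol-2-yl member has an oxazol-2-yl group, attached through the ring carbon between oxygen and nitrogen. On the left, the group sits right on an atom whose bonds change: C2, the inner alkyne carbon, next to C6. On the right, it sits on that same atom, now an alkene carbon bonded to C1 and double-bonded to C6.

Reactants and products keep their gas-phase structures, and the solvent model is applied to these in a single-point calculation; a difference of 1.0 kcal/mol or less is too close to call; above that, the lower reaction energy is the more negative or less positive one; the level B3LYP-D3(BJ)/def2-SVP and electronic energy are common to the four reaction energies; for both members the reaction energy is taken between the separate, relaxed molecules of the two sides, right-hand side less left-hand side.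

In the gas phase the tert-butyl member shows a reaction energy of -39.8 kcal/mol, the oxazol-2-yl member one of -44.4 kcal/mol; the oxazol-2-yl member's reaction energy is the lower of the two, by 4.6 kcal/mol.

Taken in a conductor-like polarizable continuum model of acetonitrile, the reaction energy is -38.5 kcal/mol in the tert-butyl member's case and -42.3 kcal/mol in the oxazol-2-yl member's; the difference comes to 3.8 kcal/mol, and the lower value belongs to the oxazol-2-yl member.

The difference, the oxazol-2-yl member's reaction energy less the tert-butyl member's, is what a formal exchange would cost or give: the oxazol-2-yl member's reaction forwards together with the tert-butyl member's backwards.

The step from the gas phase to the conductor-like model of acetonitrile changes the reaction energy of the tert-butyl member by +1.3 kcal/mol and that of the oxazol-2-yl member by +2.1 kcal/mol; that takes the difference from -4.6 kcal/mol to -3.8 kcal/mol: a change of 0.8 kcal/mol.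

Within the class (533 counted pairs from 315 reactions), the median shift of a reaction energy is 2.0 kcal/mol in size, the median change of a difference 0.5 kcal/mol; eight in ten differences change by 0.9 kcal/mol or less; 414 pairs can be ranked in the gas phase, and in the conductor-like model of acetonitrile the ranking is unchanged in 383, reversed in none and lost, as too close, in 31; this pair was itself counted.

If the pair is a new one of this class, estimate the difference in the conductor-like model of acetonitrile by the one in the gas phase; eight times out of ten the two lie within 0.9 kcal/mol; of the 414 ranked pairs the ranking survives in 383; one reaction energy alone shifts by 2.0 kcal/mol in the median, at least double the 0.5 kcal/mol of a difference; agreement between the two settings is counted; the accuracy of the continuum model is a separate matter.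

Held against that rule, this pair's difference changes by 0.8 kcal/mol, within the rule's 0.9 kcal/mol; and the oxazol-2-yl member keeps the lower reaction energy from the gas phase to the conductor-like model of acetonitrile.

How often such an estimate holds was counted on some computed cases of the class; for further cases it may hold less often.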